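For the step `[CH2:7]=[CH2:4].C=N[C:6](=O)[CH2:8]C>>C=N[C:6](=O)[CH2:4][CH2:7][CH2:8]C`, which bonds change, where does the barrier stand under two kinds of calculation, and what allowance does its class call for on a next step? The bonds to be made in this step are C4-C6 and C7-C8, and the bond to be broken is C8-C6. By its class are meant the steps of two public data sets, computed anew, that share its pattern of bonds formed, broken and changed in order between the same elements.

The answer starts from the two molecules. One is ethene: two methylene carbons, C4 and C7, joined by a double bond, each bearing two hydrogens and nothing else. The other is an acyl imine, an open chain with no formal charge. Its carbonyl carbon C6 bears a doubly bonded oxygen, a nitrogen and C8, and it has no hydrogen. That nitrogen in turn carries a double bond to a terminal methylene group. C8 is a methylene carbon bearing a methyl group and two hydrogens.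

The ethene unit enters the bond between C6 and C8. C4 forms a new bond to C6, C7 forms a new bond to C8, C8-C6 breaks, and C4-C7 drops to a single bond. Two bonds form, one breaks and one changes its order, all in the same step. At the saddle point the reacting atoms C4, C6, C8 and C7 form a ring of four atoms, linked in that order. The oxygen, the nitrogen, its methylene group and the methyl group take no part in these changes as drawn. In the product C6 bears C4 in place of C8, and C8 bears C7 beside its methyl group, which gives a straight chain of five carbons from C6 to the methyl end.

The geometries come from B3LYP-D3(BJ)/def2-SVP; the barriers, electronic energies in the gas phase, count from the separated molecules. Between B3LYP/def2-SVP and B3LYP-D3(BJ)/def2-SVP this step's barrier moves by -6.1 kcal/mol: from 78.3 kcal/mol to 72.2 kcal/mol. Of its class 189 steps are computed alike: for them that move has a median of -7.1 kcal/mol, and eight of ten lie between -8.6 kcal/mol and -5.6 kcal/mol: this step lies inside that span. In eight of ten or more of these steps the class's median, added to the barrier at B3LYP/def2-SVP, gave the barrier at B3LYP-D3(BJ)/def2-SVP to within 1.5 kcal/mol: on a next step of the class computed alike allow for that much. This step's own sum, 71.2 kcal/mol, misses its barrier at B3LYP-D3(BJ)/def2-SVP by 1.0 kcal/mol: within the allowance; with nothing added the two barriers lie 6.1 kcal/mol apart; this step is itself among the 189 steps counted.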